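The drawn reaction is `c12c(cccc2)C[C:6](CC(=O)NCc2cnn(C)c2)C1.N#C[CH:4]=[CH2:3]>>c1c(cn(n1)C)CNC(=O)C[C:6]1(Cc2c(cccc2)C1)[CH2:3][CH:4]C#N`. The substrate holds a five-membered ring fused to a benzene ring. C6 carries the radical and is bonded to two ring methylene groups and to a methylene group that bears the amide. In the acrylonitrile, C3 is the methylene end and C4 bears the cyano group.

Which bonds change? C6-C3 forms, and C3-C4 becomes a single bond. The drawing shows an addition of a carbon radical to an alkene that bears an acceptor group.

What would one expect from these structures? The forecaster reasoned that the tertiary radical at C6 was nucleophilic and that the cyano group lowered the acceptor orbital of the alkene. It reasoned that this polar match and a clearly exothermic step should give a long forming bond. The nucleophilic radical and the exothermicity were thought to stretch that bond slightly.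

What about the barrier? The forecaster expected attack at the methylene terminus to limit the cost at C6. It thought that the ring would also tie back two substituents on C6. It reasoned that contacts between the nitrile and the amide or pyrazole groups would be partly lost in the reactive approach, and that this should raise the barrier somewhat.

How long are the bonds in the calculation? The alkene of the reactants shows C3-C4 at 1.33 Å at the start of the path. The optimised transition state has C6-C3 measuring 2.29 Å at the saddle point and C3-C4 measuring 1.36 Å at the saddle point. The guess of 2.30 Å for C6-C3 ended up 0.01 Å too long. The product has C6-C3 measuring 1.55 Å at the end of the path and C3-C4 measuring 1.49 Å at the path's product end.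

How high is the barrier? For the energies, here is the setting: gas-phase electronic energy, with barriers measured from the complex of the two partners. A neural network potential named OrbMol v2 supplied both energies and geometries. The step faces an 8.1 kcal/mol barrier. The blind forecast of 7.0 kcal/mol for the barrier lay 1.1 kcal/mol too low. The barrier starts from a single arrangement and conformer of the partners, and a lower one may exist.

Where does the step finish? The calculation yields a reaction energy of -22.4 kcal/mol from the first minimum to the last. The potential was trained to match ωB97M-V/def2-TZVPD.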